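The forecaster reasoned that the five-membered ring would serve as the four-atom component and the vinyl ketone as the two-atom component of a single ring-closing step. It thought that the methylthio group would push electron density into the ring and that the trifluoromethyl ketone would pull it out of the alkene. The forecaster argued that the density of the ring would gather at the terminus remote from the sulfur substituent, and it judged that the unsubstituted alkene carbon would be the one most depleted. The contact between those two carbons was expected to be the more developed one. The other contact joins the carbon with the methylthio group to the carbon with the trifluoroacetyl group, and the forecaster thought that it would develop only later on the path. For the barrier, the forecaster reasoned that the pairing of the two substituents would reduce the electronic cost, that the loss of the ring's cyclic conjugation would add to it, and that bringing two molecules into one would add a further penalty in free energy. With bonding incomplete and the ring only partly distorted, the transition state was expected to lie early on the path.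

The structures themselves fix the following. In the labelling used throughout, partner A is `CS[c:4]1[cH:5][cH:7][cH:6]o1`, which bears C4, C5, C6 and C7, and partner B is `[CH2:1]=[CH:9]C(=O)C(F)(F)F`, which bears C1 and C9. The whole step is `CS[c:4]1o[cH:6][cH:7][cH:5]1.O=C(C(F)(F)F)[CH:9]=[CH2:1]>>CS[C@@:4]12O[C@@H:6]([CH:7]=[CH:5]1)[CH2:1][C@@H:9]2C(=O)C(F)(F)F`. C4 carries the methylthio group and is joined to the ring oxygen, as is C6; C9 carries the trifluoroacetyl group, and C1 is the methylene end of the alkene. Two bonds form, C4-C9 and C6-C1. C5-C7 rises to a double bond, while C4-C5, C7-C6 and C9-C1 each drop to a single bond. The reacting atoms form a ring of six atoms at the transition state, which is exo with the enone s-cis. The product, `CS[C@@]12C=C[C@@H](C[C@@H]1C(=O)C(F)(F)F)O2`, is a bicycle with a bridging oxygen.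

The geometry of the saddle point comes before any energy. The optimised structure has C6-C1 at 1.91 Å at the transition state. On this distance, the forecast of 2.08 Å for C6-C1 was 0.17 Å too long. The contact at the substituted carbons appears as C4-C9 at 2.84 Å, and here the forecast of 2.70 Å for C4-C9 was 0.14 Å too short, which counts as a hit. The stationary point carries a single imaginary frequency of 416i cm-1; of the stretching of the two forming bonds in the imaginary mode, C6-C1 makes up 96%.

How far bonding has come is a separate question from the distances. For what follows, charges are IAO charges and bond orders are Wiberg bond orders in the IAO basis, at B3LYP-D3(BJ)/def2-SVP. By that count C6-C1 has covered 56% of the way to its product bond order at the transition state, and C4-C9 has covered 11% of the way to its product bond order. Across the pair, the two forming bonds have made 34% of their change in bond order on average. Regarding the position along the path, the blind forecast that the transition state would be early holds: the transition state is early. The flow of charge between the molecules is also available: partner A has given up 0.34 e of charge at the transition state.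

Energies remain. By convention, the level is ωB97M-V/def2-TZVP//B3LYP-D3(BJ)/def2-SVP in the gas phase and the energies are given in free energy (low modes after Grimme, 1 M), unless something else is named; a barrier is counted from the separated molecules. A decomposition in electronic energy is given by the calculation: the 13.9 kcal/mol of electronic energy to distort partner A, the 12.7 kcal/mol of electronic energy to distort partner B and the electronic interaction energy of -22.9 kcal/mol between them add up to the barrier of 3.7 kcal/mol in electronic energy above the separated molecules at B3LYP-D3(BJ)/def2-SVP in the gas phase. The product side is placed by a 3.5 kcal/mol reaction energy in free energy (low modes after Grimme, 1 M) between the separate, relaxed molecules of the two sides at ωB97M-V/def2-TZVP//B3LYP-D3(BJ)/def2-SVP in the gas phase. The climb to the saddle point comes out as a 25.9 kcal/mol barrier in free energy (low modes after Grimme, 1 M) above the separated molecules at ωB97M-V/def2-TZVP//B3LYP-D3(BJ)/def2-SVP in the gas phase. The blind forecast of 23.0 kcal/mol for the barrier in free energy (low modes after Grimme, 1 M) above the separated molecules at ωB97M-V/def2-TZVP//B3LYP-D3(BJ)/def2-SVP in the gas phase was 2.9 kcal/mol too low.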